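`COCC(=O)[N:1]=[S@@:5](C(C)C)[CH2:2][CH:9]=[CH2:7]`

Start at the sulfur of the reactant. S5 carries an isopropyl group, an allyl chain attached through its methylene carbon C2, and the nitrogen N1, drawn with a double bond to S5. N1 in turn carries a methoxyacetyl group, whose carbonyl carbon sits directly next to the nitrogen. Along the allyl chain, C2 is joined to C9, and C9 is joined by a double bond to the terminal methylene carbon C7. Read atom by atom, the chain runs N1, S5, C2, C9, C7, with N1 and C7 at its two ends.

The reaction as drawn is `COCC(=O)[N:1]=[S@@:5](C(C)C)[CH2:2][CH:9]=[CH2:7]>>COCC(=O)[N:1]([CH2:7][CH:9]=[CH2:2])[S:5]C(C)C`. As drawn, from left to right, this step is a [2,3] rearrangement of an allyl sulfilimine to an N-allyl sulfenamide.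

Setting the two sides against each other, C7-N1 forms and C2-S5 breaks. C9-C2 rises to a double bond, and C7-C9 and N1-S5 each drop to a single bond. On the right of the arrow, N1 carries three groups: the methoxyacetyl group, the allyl chain through C7, and the sulfur S5, which keeps its isopropyl group. C2 is now the terminal methylene carbon of the chain.

For the numbers in this text, the setting, unless another is named: electronic energy, B3LYP-D3(BJ)/def2-SVP, the gas phase, with a barrier measured from the minimum at the reactant end of the path. Throughout, the bond orders are of Wiberg's kind, in the IAO basis.

Where do C7, N1, C2 and S5 stand near the start of the stretch in which the bonds change? 2% of the way along the stretch of the path in which the bonds change, the electronic energy at B3LYP-D3(BJ)/def2-SVP in the gas phase lies 2.9 kcal/mol above the minimum at the reactant end of the path; C7-N1 measures 2.80 Å (bond order 0.04), C2-S5 measures 1.92 Å (0.80).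

Where along that stretch does the transition state lie? The transition state is reached at 45% of the stretch of the path in which the bonds change.

Is this transition state early or late? Early or late is judged here by the bond orders: on average the two forming and breaking bonds have come 31% of their way at the transition state (early under 40%, late over 60%), which makes it early; the place on the way, in per cent of the stretch, is a second measure.

How high is the barrier? The climb comes out as a 6.9 kcal/mol barrier in electronic energy above the minimum at the reactant end of the path at B3LYP-D3(BJ)/def2-SVP in the gas phase. Beside it stands a 14.4 kcal/mol barrier in electronic energy above the minimum at the reactant end of the path at ωB97M-V/def2-TZVP//B3LYP-D3(BJ)/def2-SVP in the gas phase.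

What do C7-N1 and C2-S5 measure at the middle of the stretch? 50% of the way along the stretch of the path in which the bonds change, the electronic energy at B3LYP-D3(BJ)/def2-SVP in the gas phase lies 6.7 kcal/mol above the minimum at the reactant end of the path; C7-N1 measures 2.27 Å (bond order 0.28), C2-S5 measures 2.29 Å (0.46).

And what do the same two atom pairs show near the close of the stretch, and how much energy remains to be released? 98% of the way along that stretch, the energy lies at -18.2 kcal/mol; C7-N1 measures 1.54 Å (bond order 0.90), C2-S5 measures 2.77 Å (0.05). From the point at 98% of that stretch the energy has 14.8 kcal/mol yet to fall to the minimum at the product end of the path. The whole step carries a reaction energy of -33.0 kcal/mol in electronic energy between the minima at the two ends of the path at B3LYP-D3(BJ)/def2-SVP in the gas phase. A basis as small as def2-SVP describes oxidised sulfur poorly. B3LYP-D3(BJ)/def2-SVP puts this step's reaction energy too low: on the same geometries ωB97M-V/def2-TZVP gives -26.8 kcal/mol.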